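I start with the drawing. The three-atom partner is `[CH:7]#[N+:4][NH-:1]`. C7 at one end carries a single hydrogen, N4 in the middle bears the formal plus, and N1 at the other end carries a hydrogen and the formal minus. The alkene is `COC(OC)[CH:2]=[C:9](C)C`. C2 carries one hydrogen and the dimethoxymethyl group. C9 carries two methyl groups and no hydrogen. The two alkene carbons differ, and the two ends of the chain differ too. That gives me a fork: each end of the chain can land on either alkene carbon.

I write both options down. One way is `[CH:7]#[N+:4][NH-:1].COC(OC)[CH:2]=[C:9](C)C>>COC(OC)[C@H:2]1[CH:7]=[N:4][NH:1][C:9]1(C)C`. Here C7-C2 forms, N1-C9 forms, C7-N4 drops from a triple to a double bond, and C2-C9 drops to a single bond. This is the path called methyl-bearing carbon at nitrogen, with C9 ending up on N1, and its product is `COC(OC)[C@H]1C=NNC1(C)C`. The other way is `[CH:7]#[N+:4][NH-:1].COC(OC)[CH:2]=[C:9](C)C>>COC(OC)[C@H:2]1[NH:1][N:4]=[CH:7][C:9]1(C)C`. Here C7-C9 forms, N1-C2 forms, C7-N4 drops from a triple to a double bond, and C9-C2 drops to a single bond. This is the path called methyl-bearing carbon at carbon, with C9 ending up on C7, and its product is `COC(OC)[C@H]1NN=CC1(C)C`. Each path forms two bonds. Both products hold a five-membered ring of the same five atoms, joined in a different order.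

Now the reasoning from the structures alone. The forecaster reasoned that the slim end N1 would tolerate the two methyl groups on C9 far better than C7 would. The forecaster argued that the dimethoxymethyl group on C2 could rotate away. It reasoned that C7 would then find an open carbon in C2. The forecaster thought that positive character would gather on the alkene carbon still waiting for nitrogen. It judged that C9 with its two methyl groups would carry that charge far better than C2. The forecaster expected that the methyl-bearing carbon at nitrogen path would have the lower barrier, and it guessed a size for the gap as well.

The setting: the setting, unless another is named: electronic energy, ωB97M-V/def2-TZVP//B3LYP-D3(BJ)/def2-SVP, the gas phase, with a barrier measured from the separated molecules. On the order of the two barriers, the blind forecast that the methyl-bearing carbon at nitrogen path would have the lower barrier holds: the barrier in electronic energy above the separated molecules at ωB97M-V/def2-TZVP//B3LYP-D3(BJ)/def2-SVP in the gas phase on the methyl-bearing carbon at nitrogen path, 7.7 kcal/mol, is lower than that on the methyl-bearing carbon at carbon path, 9.5 kcal/mol. The blind forecast of 3.5 kcal/mol for the gap by which the methyl-bearing carbon at nitrogen path would lie below the other, both barriers taken in electronic energy above the separated molecules at ωB97M-V/def2-TZVP//B3LYP-D3(BJ)/def2-SVP in the gas phase, came out 1.7 kcal/mol too large, which counts as a hit.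

I write the result down plainly. The methyl-bearing carbon at nitrogen path is favoured over the methyl-bearing carbon at carbon path, of the paths computed. The barrier in electronic energy above the separated molecules at ωB97M-V/def2-TZVP//B3LYP-D3(BJ)/def2-SVP in the gas phase of the methyl-bearing carbon at carbon path lies 1.8 kcal/mol above that of the methyl-bearing carbon at nitrogen path. A second pair of barriers is worth a look. The barrier in electronic energy above the separated molecules at B3LYP-D3(BJ)/def2-SVP in the gas phase on the methyl-bearing carbon at nitrogen path, 4.2 kcal/mol, is lower than that on the methyl-bearing carbon at carbon path, 6.3 kcal/mol. Next I turn to the two products. The reaction energy in electronic energy between the separate, relaxed molecules of the two sides at ωB97M-V/def2-TZVP//B3LYP-D3(BJ)/def2-SVP in the gas phase on the methyl-bearing carbon at nitrogen path, -68.7 kcal/mol, and that on the methyl-bearing carbon at carbon path, -68.6 kcal/mol, are about the same.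

Now I go inside the saddle points, where the reacting atoms form a ring of five atoms on each path. I fix my terms for what comes there: by bond order is meant the Wiberg bond order in the IAO basis, by charge the IAO charge, at B3LYP-D3(BJ)/def2-SVP. I take the two new bonds path by path. The optimised structure has lengths of 2.27 Å for C7-C2 and 2.48 Å for N1-C9 at the transition state of the methyl-bearing carbon at nitrogen path. The rival geometry has lengths of 2.31 Å for C7-C9 and 2.40 Å for N1-C2 at the transition state of the methyl-bearing carbon at carbon path. For that geometry, at the transition state of the methyl-bearing carbon at carbon path, C7-C9 and N1-C2 are about equally far along. On position along the reaction coordinate, the transition state is early in both paths.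

That leaves the charges at the two ends of the chain. At the carbon end, the charge on C7 at the transition state of the methyl-bearing carbon at nitrogen path, -0.13 e, and that at the transition state of the methyl-bearing carbon at carbon path, -0.15 e, are about the same. At the nitrogen end, the charge on N1 at the transition state of the methyl-bearing carbon at carbon path, -0.35 e, is more positive than that at the transition state of the methyl-bearing carbon at nitrogen path, -0.40 e. Does the charge on N1 at the transition state go along with the barrier in this pair?

In this pair the lower barrier in electronic energy above the separated molecules at ωB97M-V/def2-TZVP//B3LYP-D3(BJ)/def2-SVP in the gas phase goes with the more negative charge on N1 at the transition state.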